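On the reactant side, `C[N+:6]([C-:4](c1ccc(F)cc1)[CH:3]=[CH2:2])=[CH2:1]` carries a para-fluorophenyl group on C4, the carbon with the formal negative charge, and a methyl group on N6, the nitrogen with the formal positive charge; the product side is `C[N:6]1[C:4](c2ccc(F)cc2)=[CH:3][CH2:2][CH2:1]1`. As drawn, from left to right, this step is a 1,5-electrocyclisation of a C-vinyl azomethine ylide. The reactant is an open chain of five atoms, running from C1 through N6, C4 and C3 to C2. Its two termini are methylene ends: C1 is joined to N6 by a double bond, and C2 is joined to C3 by a double bond. Each of these termini carries two hydrogens and no further substituent, whereas the fluorophenyl group stands on C4, in the middle of the chain. One bond forms as drawn: C1-C2, a new carbon-carbon single bond between the two methylene ends. This bond closes a ring of five atoms that contains N6, and no sigma bond breaks. N6-C1 drops to a single bond, and C3-C2 also drops to a single bond. C4-C3 rises to a double bond, which places the fluorophenyl group on a ring alkene carbon next to N6. The formal charges on N6 and C4 are gone on the product side, which is a neutral molecule as drawn. The two reaction energies told here are taken between the reactant and the product, each at its lowest located minimum, as the product side's energy less the reactant side's; throughout this class one molecule becomes another; energies, geometries and harmonic frequencies alike come from B3LYP-D3(BJ)/def2-SVP, gas phase; 298.15 K, every species an ideal gas at 1 atm. A correction of +2.8 kcal/mol leads from this step's reaction energy of -38.8 kcal/mol in electronic energy to -36.0 kcal/mol in free energy. The entropy term alone comes to +1.3 kcal/mol: as many molecules leave as entered, and what changes is mostly vibration; beside the entropy term stands +1.5 kcal/mol of zero-point energy and thermal enthalpy. Across all classes, over 14,077 computed steps in which one molecule becomes another (none larger than 26 non-hydrogen atoms), the median correction is 0.0 kcal/mol, four in five from -1.7 kcal/mol to +2.8 kcal/mol; where no class is known, nothing is added to the electronic reaction energy; keep a margin of 2.8 kcal/mol. For the 124 steps counted in this class alone the correction has a median of +2.7 kcal/mol and spans +2.1 kcal/mol to +3.2 kcal/mol in four cases of five; this step's own correction lies inside that range. The class's rule gives a further step's reaction energy in free energy as its electronic reaction energy plus 2.7 kcal/mol, give or take 0.6 kcal/mol, as far as that range reaches from the median; what the margin covers is the correction's spread, not the error of a reaction energy. Here the rule by the count of molecules leaves -38.8 kcal/mol as it stands, and the calculation gives -36.0 kcal/mol: a gap of 2.8 kcal/mol, inside that rule's margin of 2.8 kcal/mol. The class's rule on this step: -38.8 kcal/mol plus 2.7 kcal/mol gives -36.1 kcal/mol, 0.1 kcal/mol from the computed -36.0 kcal/mol, inside the class's margin of 0.6 kcal/mol; of the two the class's rule lands nearer.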